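Start with the groups on the reacting atoms, as you see them drawn in this reaction: `CS[C:3](=[S:1])[O:2][c:7]1cccc(Oc2ccccc2)c1>>CS[C:3]([S:1][c:7]1cccc(Oc2ccccc2)c1)=[O:2]`. As drawn, from left to right, this step is a 1,3 shift of an aryl group from oxygen to sulfur in O-aryl thiono compounds. What do you have on the left? A dithiocarbonate: the central carbon C3 carries a methylthio group, a double bond to the sulfur S1 and a single bond to the oxygen O2. O2 links C3 to C7, a carbon of a benzene ring. What does S1 carry? Nothing beyond C3: it is a terminal sulfur. And what sits on the ring? A phenoxy group, meta to C7, with hydrogens on the remaining four ring positions; C7 itself has O2 and two ring carbons as its neighbours and carries no hydrogen. Now follow the chain of atoms S1, C3, O2, C7 as drawn: the sulfur stands at one end and the ring carbon at the other. Which bonds have to change? At the ring carbon, C7-O2 breaks and C7-S1 forms. Inside the chain, O2-C3 rises to a double bond and C3-S1 drops to a single bond. What is new on the right? C3 is now a carbonyl carbon with O2 as its carbonyl oxygen, and the ring hangs on S1, which links C7 to C3. Geometries from B3LYP-D3(BJ)/def2-SVP; on them electronic energies in the gas phase, barriers from the reactant at its lowest located minimum. Between B3LYP-D3(BJ)/def2-SVP and ωB97M-V/def2-TZVP this step's barrier moves by +0.9 kcal/mol: from 41.4 kcal/mol to 42.3 kcal/mol. That move has a median of +1.6 kcal/mol in its class (253 steps computed alike) and runs from +1.0 kcal/mol to +2.2 kcal/mol in eight of ten: this step lies under the lower end of that span. On a next step computed alike the B3LYP-D3(BJ)/def2-SVP barrier and the class's median together estimate the barrier that ωB97M-V/def2-TZVP would give, allowance 0.6 kcal/mol: of the steps counted, eight of ten or more bear that out. This step's own barriers, 41.4 kcal/mol at B3LYP-D3(BJ)/def2-SVP and 42.3 kcal/mol at ωB97M-V/def2-TZVP, differ by 0.9 kcal/mol; the median puts the sum at 43.0 kcal/mol, a distance of 0.7 kcal/mol: outside the allowance. This step is one of the 253 steps counted.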